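Faced with `c12c(snc1)ncc(c2)NCc1nc[c:4](s1)[Cl:2].c1ccc[n-:1]1>>[Cl-:2].n1c(s[c:4](c1)-[n:1]1cccc1)CNc1cnc2c(c1)cns2`, the forecaster reasoned that the substrate would be only weakly activated at C4. As drawn, the step is an attack by an anionic nucleophile on an aromatic carbon that bears a halogen. Cl2 stands on C4, a carbon of the ring that also holds a sulfur and a nitrogen, and N1 bears the negative charge of the pyrrolide. C4-N1 forms and Cl2-C4 breaks.

The forecaster argued that the ring nitrogen could not take up the negative charge after attack at this carbon. It reasoned that the adjacent sulfur would offer some polarisation and stabilisation, and it judged that no strong acceptor stood on this ring. The forecaster concluded that a stable addition intermediate was unlikely. One concerted displacement was expected, with a single transition state of partial addition character. The pyrrolide should be a moderate nucleophile because its charge would be spread over its ring. The forecaster thought that its nitrogen lone pair would be held fairly tightly. The forecaster assumed that the anion would lie strongly bound to the substrate through the amine hydrogen or the methylene hydrogens. It reasoned that giving up part of that binding would raise the barrier. Poor activation and a moderate nucleophile should make the transition state fairly late in bond making. The forecaster pictured a ring heavily engaged before chloride could depart. It inferred a figure for the barrier and a length for each of the two bonds.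

A neural network potential named OrbMol v2 provided both geometries and energies. The scale is gas-phase electronic energy, from the complex of both partners. For the climb to the transition state, the calculation shows a 32.3 kcal/mol barrier. The blind forecast of 27.0 kcal/mol for the barrier lies 5.3 kcal/mol under the calculated value. The step as a whole comes with a reaction energy of -21.2 kcal/mol, from start to end of the path, where the products lie together as one complex. Only one starting conformer and arrangement of the partners was followed.

The geometry comes next. Bond orders (Wiberg) and charges are from GFN2-xTB. Turning to the nitrogen, the product has a C4-N1 separation of 1.40 Å at the end of the path. The optimised structure of the transition state has a bond order of 0.47 for C4-N1 at the transition state, with a C4-N1 length of 1.88 Å at the saddle. The forecast of 1.90 Å for C4-N1 is 0.02 Å longer than the calculated value. On the side of the chlorine, the reactant has a Cl2-C4 distance of 1.72 Å at the path's reactant end. The transition state shows a bond order of 0.93 for Cl2-C4 at the transition state, with Cl2-C4 at 1.77 Å in the transition structure. The forecast of 2.15 Å for Cl2-C4 is 0.38 Å longer than the calculated value. The potential was built to copy ωB97M-V in def2-TZVPD. To match DFT on similar steps, the energy of the saddle point was lowered by three tenths of a kcal/mol.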